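A: On seeing `C/[N:4]=[C:8](\[O:9]C(F)(F)F)[C:1](C)=[C:6]=[O:5]>>C[N:4]=[C:8]=[C:1](C)[C:6]([O:9]C(F)(F)F)=[O:5]`, the forecaster thought of C6, the central ketene carbon, as strongly electrophilic.

B: Before we follow that thought, what is drawn?

A: The step drawn here, read from left to right, is a 1,3-shift that turns an imidoylketene into an oxoketenimine.

B: Read the atoms for me.

A: C6 is bonded to C1 and O5, and C8 is bonded to N4, C1 and O9. O9 carries the trifluoromethyl group, C1 carries a methyl group, and N4 carries another. O9-C8 breaks and O9-C6 forms. C8-C1 rises to a double bond, and C1-C6 drops to a single bond.

B: What did the forecaster make of the forming bond?

A: The forecaster reasoned that oxygen would attack C6 from long range, so that O9-C6 could still be long at the transition state.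

B: And the bond that has to go?

A: The forecaster assumed that the trifluoromethyl group would make O9 a good leaving group and weaken O9-C8. The same group should make O9 a sluggish nucleophile. It expected O9-C8 to be stretched only modestly at the transition state.

B: What about the height of the barrier?

A: A passage through a cyclic arrangement should cost energy. The forecaster reasoned that the electrophilic C6 and the good leaving group would lower that cost. The forecaster thought that the methyl on C1 and the nitrogen lone pair would help carry the charge separation along C8, C1 and C6.

B: And the look of the transition state?

A: The forecaster expected the new ester to be very stable and the ketenimine to be somewhat less favourable than the imidate. It concluded that the step would be clearly exothermic, and it inferred an early transition state from that.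

B: Now the calculation. How high is the climb?

A: The level is ωB97M-V/def2-TZVP//B3LYP-D3(BJ)/def2-SVP in the gas phase and the energies are given in electronic energy, unless something else is named; a barrier is counted from the reactant at its lowest located minimum. The calculation gives a barrier of 19.6 kcal/mol in electronic energy above the reactant at its lowest located minimum at ωB97M-V/def2-TZVP//B3LYP-D3(BJ)/def2-SVP in the gas phase. The blind forecast of 28.0 kcal/mol for the barrier in electronic energy above the reactant at its lowest located minimum at ωB97M-V/def2-TZVP//B3LYP-D3(BJ)/def2-SVP in the gas phase came out 8.4 kcal/mol too high.

B: And the energy of the whole step?

A: For the two sides, the computed result is a reaction energy in electronic energy between the separate, relaxed molecules of the two sides at ωB97M-V/def2-TZVP//B3LYP-D3(BJ)/def2-SVP in the gas phase that comes to -6.3 kcal/mol.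

B: What moves at the top of the climb?

A: The optimised structure has a single imaginary frequency of 289i cm-1. Of the stretching of the two forming and breaking bonds in the imaginary mode, O9-C8 makes up 59%.

B: Take the forming bond, O9-C6.

A: The calculation sets O9-C6 measuring 1.41 Å at the product end of the path beside O9-C6 measuring 2.03 Å at the transition state. The forecast of 2.05 Å for O9-C6 came out 0.02 Å too long, which counts as a hit.

B: And O9-C8?

A: The computed structures offer O9-C8 measuring 1.43 Å at the reactant end of the path and O9-C8 measuring 1.95 Å at the transition state. The forecast of 1.80 Å for O9-C8 came out 0.15 Å too short, which counts as a hit. O9-C8 at the transition state, 1.95 Å, is shorter than O9-C6, 2.03 Å.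

B: How does the charge sit on the three atoms involved?

A: Charges are IAO charges and bond orders are Wiberg bond orders in the IAO basis, at B3LYP-D3(BJ)/def2-SVP. For the migrating oxygen, the path pairs O9 with a charge of -0.38 e at the reactant end of the path with O9 with a charge of -0.52 e at the transition state. The receiving carbon appears as C6 with a charge of 0.45 e at the reactant end of the path and C6 with a charge of 0.49 e at the transition state. The carbon that O9 leaves appears as C8 with a charge of 0.32 e at the reactant end of the path and C8 with a charge of 0.34 e at the transition state.

B: And the bonds along the chain?

A: The chain carries a C8-C1 bond order of 1.21 and a C1-C6 bond order of 1.41. Outside it stand an N4-C8 bond order of 2.22 and a C6-O5 bond order of 2.06.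

B: How far have the two bonds at O9 come?

A: The optimised structure carries an O9-C6 bond order of 0.24 and an O9-C8 bond order of 0.31. O9-C6 has made 25% of its change in bond order, and O9-C8 has made 66% of its change in bond order. At the transition state, O9-C8 is further along than O9-C6. On average the two forming and breaking bonds stand at 45% of their change in bond order at the transition state, with a synchronicity of 0.55 at the transition state. The blind forecast that the transition state would be early does not hold: the saddle point is central.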